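The forecaster saw the structures, the bonds that change, the level and the medium. It saw no number of the calculation. I start from the same place. The drawn step is `CC[C:5](C(=O)OC)=[N+:4]=[N-:7].COC(=O)C[C:2]#[CH:3]>>CC[C@@:5]1(C(=O)OC)[N:4]=[N:7][CH:3]=[C:2]1CC(=O)OC`. The step drawn here, read from left to right, is a 1,3-dipolar cycloaddition of a diazo compound to an alkyne. Partner A is `CC[C:5](=[N+:4]=[N-:7])C(=O)OC`, which bears N4, C5 and N7, and partner B is `[CH:3]#[C:2]CC(=O)OC`, which bears C2 and C3.

I read the drawing before anything else. N4 sits between C5 and N7. The formal plus stands on N4 and the formal minus on N7. C5 carries an ethyl group and an ester group. C3 is the terminal alkyne carbon and bears a hydrogen. C2 bears a methylene group, and that methylene carries the second ester group. Two bonds form: C5-C2 and N7-C3. The ring drawn in the product has five atoms: C5, N4, N7, C3 and C2. C5-N4 drops to a single bond. In the product, C2 and C3 are joined by a double bond, and so are N4 and N7. C5 ends up bonded to the ethyl group, the ester group, N4 and C2.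

Now the forecast, step by step. The forecaster reasoned that the ester group on C5 would lower the unoccupied orbital of the dipole. The forecaster reasoned that the same group would weaken the nucleophilic character of that carbon. The forecaster judged the alkyne to be essentially unactivated. It concluded that neither partner would strongly activate the other. Building a quaternary centre at C5 was thought to add to the cost. The forecaster guessed a figure for the barrier from these points.

The forecaster expected the two new bonds to differ at the transition state. It thought the diazo carbon would carry the largest frontier orbital coefficient. It expected C5-C2 to be the shorter of the two and N7-C3 the longer. The forecaster reasoned that both forming bonds would still be long at the transition state. It expected ring formation and loss of the dipole to make the step strongly exothermic. It concluded that the transition state would lie early.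

Now I go to the calculation and take one question at a time. The path runs in one stage. Its saddle point has a single imaginary frequency of 475i cm-1. I want to know which atoms move in that mode. Of the stretching of the two forming bonds in the imaginary mode, C5-C2 makes up 54%. Of the stretching of the two forming bonds in the imaginary mode, N7-C3 makes up 46%.

Geometry next, and I start with C5-C2. The optimised saddle point has a C5-C2 distance of 2.30 Å at the transition state. The forecast of 2.25 Å for C5-C2 turned out 0.05 Å too short, which counts as a hit. On to N7-C3, where the structure shows an N7-C3 distance of 2.17 Å. The forecast of 2.45 Å for N7-C3 turned out 0.28 Å too long. The guess that C5-C2 would be the shorter of the two forming bonds did not hold. For scale, the ring at rest has a C5-C2 distance of 1.51 Å at the product end of the path and an N7-C3 distance of 1.42 Å.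

Then the energy. The setting, unless another is named: electronic energy, ωB97M-V/def2-TZVP//B3LYP-D3(BJ)/def2-SVP, the gas phase, with a barrier measured from the separated molecules. I begin with what it costs to bend each molecule. The electronic distortion energy of partner A at B3LYP-D3(BJ)/def2-SVP in the gas phase, 21.4 kcal/mol, is larger than that of partner B, 12.4 kcal/mol. The 21.4 kcal/mol of electronic energy to distort partner A, the 12.4 kcal/mol of electronic energy to distort partner B and the electronic interaction energy of -24.2 kcal/mol between them add up to the barrier of 9.6 kcal/mol in electronic energy above the separated molecules at B3LYP-D3(BJ)/def2-SVP in the gas phase. The climb in the setting named above comes out as a barrier of 14.9 kcal/mol at ωB97M-V/def2-TZVP//B3LYP-D3(BJ)/def2-SVP in the gas phase, in electronic energy, above the separated molecules. The blind forecast of 22.0 kcal/mol for the barrier in electronic energy above the separated molecules at ωB97M-V/def2-TZVP//B3LYP-D3(BJ)/def2-SVP in the gas phase turned out 7.1 kcal/mol too high. Beyond the saddle point lies a reaction energy of -52.2 kcal/mol at ωB97M-V/def2-TZVP//B3LYP-D3(BJ)/def2-SVP in the gas phase, in electronic energy, between the separate, relaxed molecules of the two sides.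

I turn to the orbitals. Partner A has the HOMO of partner A at -6.4 eV at B3LYP-D3(BJ)/def2-SVP and the LUMO of partner A at -1.8 eV at B3LYP-D3(BJ)/def2-SVP. Partner B has the HOMO of partner B at -7.5 eV at B3LYP-D3(BJ)/def2-SVP and the LUMO of partner B at 0.1 eV at B3LYP-D3(BJ)/def2-SVP. The gap from the HOMO of partner A to the LUMO of partner B at B3LYP-D3(BJ)/def2-SVP, 6.4 eV, is larger than the gap from the HOMO of partner B to the LUMO of partner A at B3LYP-D3(BJ)/def2-SVP, 5.7 eV.

Next, the electrons. The charges are IAO charges and the bond orders are of Wiberg's kind, in the IAO basis, at B3LYP-D3(BJ)/def2-SVP. Partner A has given up 0.06 e of charge at the transition state, and partner B has taken up 0.06 e of charge at the transition state. Atom by atom, I set each reactant charge beside its saddle-point value. The first pair is a charge of -0.12 e on C5 at the reactant end of the path and a charge of -0.03 e on C5 at the transition state. The second pair is a charge of -0.10 e on N7 at the reactant end of the path and a charge of -0.06 e on N7 at the transition state. On the alkyne, I find a charge of -0.03 e on C2 at the reactant end of the path and a charge of -0.05 e on C2 at the transition state. Its terminal carbon has a charge of -0.22 e on C3 at the reactant end of the path and a charge of -0.22 e on C3 at the transition state.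

The last question is where the saddle point stands on the path. The forming bonds appear as C5-C2 with a bond order of 0.28 and N7-C3 with a bond order of 0.32. Beside them stand C5-N4 with a bond order of 1.23, C2-C3 with a bond order of 2.52 and N4-N7 with a bond order of 2.28. On average the two forming bonds stand at 29% of their change in bond order. At the transition state, N7-C3 and C5-C2 are about equally far along. The blind forecast that the transition state would be early holds: this is an early transition state.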